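As drawn, `N#Cc1cccc([C@@H:8]2[CH2:4][C:9](=O)[O:6]2)c1` is a four-membered lactone ring. C8 carries a hydrogen and the aryl ring, which bears a cyano group in the meta position. C8 is joined to the methylene carbon C4 and to the ring oxygen O6. C9 is the carbonyl carbon of the ring. In the step, C4-C8 breaks and O6-C9 breaks. C8-O6 rises to a double bond in the aldehyde `N#Cc1cccc(C=O)c1`, and C4-C9 rises to a double bond in the second fragment `C=C=O`.

From the structures one would expect a reaction energy on the costly side. The forecaster reasoned that two sigma bonds are traded for two pi bonds, and it reasoned that the opening of the small ring and the conjugated aldehyde should repay only part of that cost. For the barrier, the forecaster argued that both ring bonds would have to stretch before the new pi bonds could compensate. The forecaster thought that the cyano group should matter little to the height.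

For the energies a convention is needed: what follows is electronic energy at ωB97M-V/def2-TZVP on geometries from B3LYP-D3(BJ)/def2-SVP in the gas phase wherever nothing else is named, with each barrier counted from the reactant at its lowest located minimum. For the saddle point the calculation gives a barrier in electronic energy above the reactant at its lowest located minimum at ωB97M-V/def2-TZVP//B3LYP-D3(BJ)/def2-SVP in the gas phase that comes to 54.3 kcal/mol. On the height of the climb, the blind forecast of 51.0 kcal/mol for the barrier in electronic energy above the reactant at its lowest located minimum at ωB97M-V/def2-TZVP//B3LYP-D3(BJ)/def2-SVP in the gas phase lies 3.3 kcal/mol under the calculated value. The products as separate molecules stand at a 28.5 kcal/mol reaction energy in electronic energy between the separate, relaxed molecules of the two sides at ωB97M-V/def2-TZVP//B3LYP-D3(BJ)/def2-SVP in the gas phase. The blind forecast of 24.0 kcal/mol for the reaction energy in electronic energy between the separate, relaxed molecules of the two sides at ωB97M-V/def2-TZVP//B3LYP-D3(BJ)/def2-SVP in the gas phase lies 4.5 kcal/mol under the calculated value.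

The same saddle point can be quoted in other kinds of energy. With the vibrations at rest counted in, going from electronic energy to electronic energy with zero-point energy at B3LYP-D3(BJ)/def2-SVP in the gas phase lowers the barrier, counted from the reactant at its lowest located minimum, by 2.8 kcal/mol. The enthalpy of activation is the difference in enthalpy between the saddle point and the starting minimum, thermal contributions at the chosen temperature included. For this lactone, going from electronic energy to enthalpy at B3LYP-D3(BJ)/def2-SVP in the gas phase lowers the barrier, counted from the reactant at its lowest located minimum, by 2.5 kcal/mol. Next in the series stands a barrier in free energy (harmonic, 1 atm) above the reactant at its lowest located minimum at ωB97M-V/def2-TZVP//B3LYP-D3(BJ)/def2-SVP in the gas phase that comes to 51.5 kcal/mol. With the other treatment of the soft vibrations one finds a barrier in free energy (low modes after Grimme, 1 atm) above the reactant at its lowest located minimum at ωB97M-V/def2-TZVP//B3LYP-D3(BJ)/def2-SVP in the gas phase that comes to 51.3 kcal/mol. The change of standard state leaves a barrier in free energy (harmonic, 1 M) above the reactant at its lowest located minimum at ωB97M-V/def2-TZVP//B3LYP-D3(BJ)/def2-SVP in the gas phase that comes to 51.5 kcal/mol.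

There remains the starting point of the count. Followed back from the saddle point, the path ends in a minimum of its own, and from there the computed value is a barrier in electronic energy above the minimum at the reactant end of the path at ωB97M-V/def2-TZVP//B3LYP-D3(BJ)/def2-SVP in the gas phase that comes to 54.3 kcal/mol.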